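`C[CH:6](C)[C:4](=O)/[CH:1]=[C:7](/N)O`

Student: How high is the barrier for this isopropyl shift, and how does the number depend on the level at which it is evaluated?

Tutor: Let us begin with the bonds. C6-C7 forms and C6-C4 breaks. C6 is the methine carbon of the isopropyl group. In the reactant `C[CH:6](C)[C:4](=O)/[CH:1]=[C:7](/N)O` it is attached to the carbonyl carbon C4, and C4 is joined through C1 to C7, the carbon that carries the amino and hydroxyl groups. In the product `C[CH:6](C)[C@:7](N)(O)[CH:1]=[C:4]=O` the isopropyl group stands on C7, which now has four single bonds. C4 keeps its oxygen and is drawn with a double bond to C1 as well. Along the way C4-C1 rises to a double bond, and C7-C1 drops to a single bond. The migrating carbon passes from one end of a chain of three carbons to the other, and at the saddle point the reacting atoms C6, C4, C1 and C7 form a ring of four atoms.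

Now we need an energy, and with it a convention: energies are given in electronic energy at B3LYP-D3(BJ)/def2-SVP in the gas phase, unless something else is named, and a barrier is counted from the minimum at the reactant end of the path. The saddle point and the minima on both sides were optimised at that level; the two other levels are single points on those geometries.

What does the climb cost at the geometry's own level? For this step the calculation finds a 69.7 kcal/mol barrier in electronic energy above the minimum at the reactant end of the path at B3LYP-D3(BJ)/def2-SVP in the gas phase. Where does the product end lie? The same level yields a reaction energy in electronic energy between the minima at the two ends of the path at B3LYP-D3(BJ)/def2-SVP in the gas phase that comes to 15.8 kcal/mol.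

What does the next level make of the same structures? It returns a 74.0 kcal/mol barrier in electronic energy above the minimum at the reactant end of the path at M06-2X/def2-TZVP//B3LYP-D3(BJ)/def2-SVP in the gas phase. Against the starting level, going from B3LYP-D3(BJ)/def2-SVP to M06-2X/def2-TZVP//B3LYP-D3(BJ)/def2-SVP, in electronic energy in the gas phase, raises the barrier, counted from the minimum at the reactant end of the path, by 4.2 kcal/mol. Its companion value is a reaction energy in electronic energy between the minima at the two ends of the path at M06-2X/def2-TZVP//B3LYP-D3(BJ)/def2-SVP in the gas phase that comes to 12.3 kcal/mol.

And the third level? Here we have a 73.1 kcal/mol barrier in electronic energy above the minimum at the reactant end of the path at ωB97M-V/def2-TZVP//B3LYP-D3(BJ)/def2-SVP in the gas phase, beside a reaction energy in electronic energy between the minima at the two ends of the path at ωB97M-V/def2-TZVP//B3LYP-D3(BJ)/def2-SVP in the gas phase that comes to 12.1 kcal/mol. As for the shift, going from B3LYP-D3(BJ)/def2-SVP to ωB97M-V/def2-TZVP//B3LYP-D3(BJ)/def2-SVP, in electronic energy in the gas phase, raises the barrier, counted from the minimum at the reactant end of the path, by 3.3 kcal/mol.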